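What bonds does the step `CC(=O)[N-:9]/[N+:6](C)=[N:2]/C.C[C:3]([N+](=O)[O-])=[CH2:1]>>CC(=O)[N:9]1[N:6](C)[N:2](C)[CH2:1][C@@:3]1(C)[N+](=O)[O-]` make and break, and how far apart do its two sides lie?

As drawn, from left to right, this step is a 1,3-dipolar cycloaddition of an azimine to an alkene.

N2-C1 and N9-C3 are the two new bonds on the product side. N2-N6 drops to a single bond, and C1-C3 drops to a single bond. No bond between two atoms is gone from the drawing. The left side holds two molecules. The azimine `C/[N:2]=[N+:6](\C)[N-:9]C(C)=O` is an open chain of three nitrogens: the end atom N9 carries the negative formal charge and an acetyl group, the middle atom N6 carries the positive formal charge and a methyl group, and the other end atom N2 carries a methyl group. The alkene `[CH2:1]=[C:3](C)[N+](=O)[O-]` has a methylene end, C1, and a substituted end, C3, which bears a nitro group and a methyl group. The right side holds one molecule, `CC(=O)[N:9]1[N:6](C)[N:2](C)[CH2:1][C@@:3]1(C)[N+](=O)[O-]`, built on a five-membered ring of three nitrogens in a row and two carbons, in the sequence N9, N6, N2, C1, C3. The formal charges of N9 and N6 are absent from this ring. C3 is drawn as a stereocentre on the product side, and each of the two reactants is neutral overall, as is the product.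

The class is one in which two molecules become one; energies, geometries and harmonic frequencies alike come from B3LYP-D3(BJ)/def2-SVP, gas phase; both reaction energies are differences between the separate, relaxed molecules of the two sides, product side less reactant side; each species counts as an ideal gas at 1 atm, 298.15 K. This step's reaction energy is -48.9 kcal/mol in electronic energy and -29.8 kcal/mol in free energy: a correction of +19.1 kcal/mol. By itself the entropy term is +15.8 kcal/mol: of two molecules' translation and rotation only one molecule's is left in the product; the remaining +3.3 kcal/mol of the correction comes from zero-point energy and thermal enthalpy. Over 22,021 computed steps of every class in which two molecules become one (up to 28 non-hydrogen atoms), +18.1 kcal/mol is the median correction, and from +16.1 kcal/mol to +19.7 kcal/mol lie four in five; for a step whose class is not counted, that gives: electronic reaction energy plus 18.1 kcal/mol, margin 2.0 kcal/mol. That margin comes from the classes counted, most of them cycloadditions, and does not hold for every class: many steps that join two molecules add only about 15 kcal/mol. Narrowed to this class (232 counted steps) the median correction is +19.0 kcal/mol and four in five fall between +17.4 kcal/mol and +19.8 kcal/mol; this step's own correction lies inside that range. To estimate the reaction energy in free energy of a further step of this class, add 19.0 kcal/mol to its electronic reaction energy and allow 1.6 kcal/mol (how far that range reaches from its median); what the margin covers is the correction's spread, not the error of a reaction energy. Here the rule by the count of molecules yields -30.8 kcal/mol and the calculation -29.8 kcal/mol: a gap of 1.0 kcal/mol, inside that rule's margin of 2.0 kcal/mol. The class's rule on this step: -48.9 kcal/mol plus 19.0 kcal/mol gives -29.9 kcal/mol, 0.1 kcal/mol from the computed -29.8 kcal/mol, inside the class's margin of 1.6 kcal/mol; on this step the class's rule is the closer of the two.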